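The first thought on seeing `CC1(C)[C@@H]2CC=C([C@H]([C@@H]2O[C@H](c2ccc(cc2)Cl)O1)[OH:3])C.c1c[n+:6](ccc1N1CCCC1)[C:9](C(C)C)=O.[O-:7][C:2](=O)C>>O=[C:9]([O:3][C@H]1[C@H]2[C@H](C(O[C@@H](c3ccc(Cl)cc3)O2)(C)C)CC=C1C)C(C)C.[C:2]([OH:7])(C)=O.C1CCN(C1)c1cc[n:6]cc1` would be of the hydroxyl oxygen O3 attacking the activated carbonyl carbon C9 while acetate takes H3 as a general base. The forecaster was given the structures, the changing bonds, the method and what was asked, but no number. In kind, the step is an acyl transfer from an acyl pyridinium ion to an alcohol, with a carboxylate taking the proton. As drawn, C9 bears an isopropyl group and a carbonyl oxygen, and it is bonded to the ring nitrogen N6 of the pyridinium. O3 stands on a six-membered carbocycle that is fused to a six-membered acetal ring. O7 is the charged oxygen of acetate, and C2 is its carboxylate carbon. O3-C9 and H3-O7 form, while C9-N6 and O3-H3 break.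

The forecaster reasoned that the reactants in the gas phase should lie as a tightly bound ion pair, and that this attraction would lower their energy. The forecaster argued that the driving force should be large since the charges would be neutralised and the pyridinium should be a very reactive acyl donor. The forecaster judged that the pyrrolidine group would make the pyridine a somewhat poorer leaving group, but it reasoned that the carbon-nitrogen bond should remain weak once C9 began to pyramidalise. The forecaster assumed that the branched isopropyl group beside C9 would raise the cost, and it reasoned that the ring carbons flanking the hydroxyl carbon would do the same. The barrier was expected to exceed that of a primary alcohol and to stay beneath that of an uncatalysed acylation. At the transition state the forecaster expected a partly formed O3-C9 bond, and it reasoned that the strongly electrophilic carbon should permit a fairly early bond. The forecaster reasoned that the proton transfer should be coupled to this attack since O3 would become much more acidic as it donated into C9. The forecaster thought that acetate in the gas phase would be a strong base, and it pictured H3 clearly stretched toward O7 but not fully transferred.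

A neural network potential named OrbMol v2 produced both energies and geometries. The potential stands in for ωB97M-V with def2-TZVPD. A small network trained on like steps at the potential's target DFT level corrected the electronic energies. Energies are gas-phase electronic energy, measured from the minimum at the start of the path; at the reactant end the molecules lie together as a single complex. The calculation finds an activation barrier of 11.2 kcal/mol; the blind forecast of 13.0 kcal/mol for the barrier was 1.8 kcal/mol too high. The energy balance of the step is an energy change of -14.3 kcal/mol between the minima at either end, with the products still together as one complex. A single conformer and arrangement of the partners was followed, and a lower one is not ruled out.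

Next come the bonds, and the bond orders are Wiberg values, taken from GFN2-xTB. The ester product has O3-C9 at 1.36 Å at the path's end. The computed saddle point shows an O3-C9 distance of 1.91 Å at the transition state, and the forecast of 1.75 Å for O3-C9 came out 0.16 Å too short. That contact carries a bond order of 0.36 for O3-C9. The bond to the pyridine nitrogen shows C9-N6 of length 1.48 Å at the reactant end, beside a C9-N6 distance of 1.54 Å at the saddle point. The saddle point carries a bond order of 0.80 for C9-N6. On the acetate side, the protonated partner among the products has an H3-O7 distance of 0.98 Å in the path's last minimum. The saddle point has H3-O7 at 1.17 Å at the transition state and a bond order of 0.48 for H3-O7. The carboxylate of the same partner shows a bond order of 1.31 for C2-O7. The hydroxyl group of the reactants has O3-H3 of length 1.00 Å at the path's start. The saddle point carries a bond order of 0.34 for O3-H3. The same structure has O3-H3 measuring 1.24 Å at the transition state, and the forecast of 1.20 Å for O3-H3 ended up 0.04 Å too short. Zero-point energy is left out of the electronic energies, while a hydrogen moves in this step. At the end of this path the pyridine has left the carbon; a shallow tetrahedral adduct on the way is not ruled out at the reference level.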